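`C/[C:7]([N:3]=[N+:4]=[N-:2])=[N:6]\c1ccoc1`

Student: How much of the new N6-N2 bond is in place at the transition state of this ring closure?

Tutor: Let us start from the drawing and work forward: `C/[C:7]([N:3]=[N+:4]=[N-:2])=[N:6]\c1ccoc1>>C[c:7]1[n:3][n:4][n:2][n:6]1-c1ccoc1`. The step drawn here, read from left to right, is an azide-tetrazole ring closure.

Look at the left side. C7 carries a methyl group and two nitrogens. One of them, N3, opens a chain of three nitrogens, N3, N4 and N2, and as drawn N4 bears a formal plus charge and N2 a formal minus charge. The other, N6, is doubly bonded to C7 and bears the ring on the right of the drawing. That ring has five members, one of them oxygen, and it stays untouched as drawn.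

Now the right side. The product holds a second five-membered ring. Its atoms are C7, N3, N4, N2 and N6, so the end of the chain has to reach back to N6. N6-N2 is the one bond that forms. Three bonds around it, C7-N3, N6-C7 and N3-N4, change their order when the new ring is read in its Kekulé form; N4-N2 is then double on both sides, and changes only in its computed order.

Two terms for what comes next: by bond order is meant the Wiberg bond order in the IAO basis, by charge the IAO charge, at B3LYP-D3(BJ)/def2-SVP.

That leaves several open questions. How wide is the gap between N6 and N2 at the top of the path? How much has each bond changed there? What happens to the charge on the two atoms that meet? And how high is the top?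

Take the gap. The optimised structure has an N6-N2 distance of 2.15 Å at the transition state, set beside an N6-N2 distance of 1.36 Å at the product end of the path.

As for the bonding at that point, the structure shows a bond order of 0.34 for N6-N2 at the transition state, and N6-N2 stands at 26% of its change in bond order. Around the new link, the calculation has a bond order of 1.15 for C7-N3, a bond order of 1.66 for N6-C7 and a bond order of 2.19 for N4-N2.

Next, the two atoms that meet. N6 carries a charge of -0.32 e on N6 at the reactant end of the path, then a charge of -0.23 e on N6 at the transition state. N2 carries a charge of -0.13 e on N2 at the reactant end of the path, then a charge of -0.07 e on N2 at the transition state.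

Where does this structure lie between the two ends? The transition state is early. And is anything else met on the way? The path has a single stage.

Now we can turn to energies: what follows is enthalpy at ωB97M-V/def2-TZVP on geometries from B3LYP-D3(BJ)/def2-SVP in the gas phase wherever nothing else is named, with each barrier counted from the minimum at the reactant end of the path.

How high is the climb? The calculation gives a 13.5 kcal/mol barrier in enthalpy above the minimum at the reactant end of the path at ωB97M-V/def2-TZVP//B3LYP-D3(BJ)/def2-SVP in the gas phase.

And where does the step end? The closed ring comes with a -17.6 kcal/mol reaction energy in enthalpy between the minima at the two ends of the path at ωB97M-V/def2-TZVP//B3LYP-D3(BJ)/def2-SVP in the gas phase.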